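At the saddle point of the step below, which of the two new bonds is the longer? The reaction as drawn: `OC(c1cn(c2c(c1=O)ccc(n2)[C:2]#[CH:7])-c1nccs1)=O.[N:9](=[N+:8]=[N-:5])c1ccc(OC)cc1>>c1cc(ccc1-[n:9]1[n:8][n:5][cH:7][c:2]1-c1ccc2c(n(-c3sccn3)cc(c2=O)C(=O)O)n1)OC`. As drawn, the step is a cycloaddition of an azide to a terminal alkyne that gives the 1,5-triazole.

Begin with what the structures show. In the substrate, the terminal alkyne carbon C7 carries one hydrogen, and C2 is joined to a carbon of the fused ring system, right beside a ring nitrogen. That ring system also bears a carboxylic acid group and a thiazole ring. In the anisyl azide, N9 carries the benzene ring with its methoxy group, N8 is the central nitrogen and N5 the terminal one.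

Two bonds form: C7-N5 and C2-N9. As drawn, none breaks. The product holds a new five-membered ring. C7-C2, a triple bond in the substrate, and N8-N5, a double bond in the azide, both lie in that ring in the product.

What has to be known? Do the two pairs of atoms stand equally close at the transition state? How much bonding does each pair carry there? What is left of the two multiple bonds? And what does the step cost?

Distances come first. C2-N9 at the saddle, 2.19 Å, is longer than C7-N5, 2.04 Å. For scale, the product has C7-N5 at 1.35 Å at the path's product end and a C2-N9 distance of 1.36 Å in the path's last minimum.

Distance is one measure and bonding another: GFN2-xTB supplied the Wiberg bond orders and the charges. How much bonding do the two new contacts carry? The transition state has a C7-N5 bond order of 0.33 at the saddle point and a C2-N9 bond order of 0.21. And the two multiple bonds of the reactants? The same structure has a C7-C2 bond order of 2.51 in the transition structure and an N8-N5 bond order of 2.04.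

Only now does the cost come in. For the energies, barriers start from the complex of both partners, as gas-phase electronic energy. Both energies and geometries were obtained with OrbMol v2 (a neural network potential). The potential imitates ωB97M-V in def2-TZVPD. A small network taught on similar steps at the potential's target DFT level corrected both geometries and energies. How high is the saddle point? The computation yields a 28.0 kcal/mol barrier. And what does the step as a whole yield? It has an energy of reaction of -59.2 kcal/mol from one end of the path to the other. Just one starting arrangement and conformer of the partners was followed.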